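The step as drawn, for later me: `CCC(C)=[C:7]=[O:3].CC(C)[CH:1]=[C:6]=O>>CC/C(C)=[C:7]1\[O:3][C:6](=O)[C@@H:1]1C(C)C`. Start with what sits on and next to the reacting atoms. On the left stands `CCC(C)=[C:7]=[O:3]`. C7 carries O3 through a double bond, and through another double bond it is joined to an unlabelled carbon. That unlabelled carbon bears an ethyl group and a methyl group. C7 itself bears no substituent, so both alkyl groups stand one atom away from it. O3 is the terminal oxygen of this ketene. The other molecule is `CC(C)[CH:1]=[C:6]=O`. Here C1 is the substituted end: it bears one hydrogen and an isopropyl group, and it is double-bonded to C6. C6 bears no alkyl group. Its two neighbours are C1 and an unlabelled oxygen, which is double-bonded to it. The two molecules do not use the same part of their ketene unit. The ketene with ethyl and methyl reacts at C7 and O3, and the isopropyl ketene at C1 and C6. On the right stands `CC/C(C)=[C:7]1\[O:3][C:6](=O)[C@@H:1]1C(C)C`.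

As drawn, from left to right, this step is a [2+2] cycloaddition of two ketenes to a 4-alkylidene beta-lactone (the diketene type).

Now the account of the bonds, reading from left to right. C1-C7 forms: the carbon with the isopropyl group joins the carbon that carried O3. C6-O3 forms: the oxygen of the ketene with ethyl and methyl joins the carbon that carries the unlabelled oxygen. In the same step C1-C6 drops to a single bond, and C7-O3 drops to a single bond. Two bonds form, and the two old partners stay attached to each other through these single bonds. C7 is joined to C1 and O3 is joined to C6, so a ring closes. The product holds a four-membered ring. Going round it, the atoms are C7, O3, C6 and C1. C1 keeps its hydrogen and its isopropyl group, and as drawn it is a stereocentre. C6 keeps its unlabelled oxygen as a carbonyl oxygen. C7 keeps its double bond to the carbon with the ethyl and methyl groups, and that double bond now stands outside the ring, drawn with a defined configuration.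

At B3LYP-D3(BJ)/def2-SVP in the gas phase: electronic energies, counted from the complex of the two partners; a bond's progress is the share made of its change in Wiberg bond order between the path's two ends. The barrier comes to 26.2 kcal/mol, the reaction energy to -29.3 kcal/mol. The saddle point in numbers: C1-C7 1.97 Å (bond order 0.45) and C6-O3 2.16 Å (bond order 0.19). The 251 steps of its class, computed alike, have a median of 33% for how far the two forming bonds have come at the saddle point, and eight of ten lie between 26% and 44%; here it is 32% on the mean: this step lies inside that span. Up to a reaction energy of -30.8 kcal/mol, their median, these steps make up the more downhill half, with saddle points at a median of 28%; the other half at 39%: in this class the bonds have come less far at the saddle points of the more downhill steps; this step is of the less downhill half. The 87 classes computed alike, cut in three by their median reaction energies: in the most downhill third (-107.9 kcal/mol to -31.5 kcal/mol) the classes' saddle points lie at a median of 27%, in the middle third at 39%, in the third at the uphill end (-9.5 kcal/mol to +39.7 kcal/mol) at 51%; this step's class, at -30.8 kcal/mol, is of the middle third; for related steps textbooks know this direction, the more downhill the earlier the saddle point, as the Hammond postulate. Of every 100 steps of this step's class 97 have the bond in C1-C7's place further along at the saddle point, 0 the one in C6-O3's place, and in 3 the two are level or no call can be made; in this step C1-C7 is the further along. A next step of this step's class has 11 points to allow for around the class's median: eight of ten or more of its steps keep within that; less far the more downhill that next step is.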